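Notes to self on this one. Start at the reactant end of the path, before any bond has started to change. The reaction as drawn is `c1ccc([C@H:9]2[C:6](c3ncco3)=[CH:3][CH2:4][N:1]=[N:2]2)cc1>>c1ccc(/[CH:9]=[C:6](\c2ncco2)[CH:3]=[CH2:4])cc1.[N:2]#[N:1]`. As drawn, from left to right, this step is a retro-Diels-Alder loss of dinitrogen from a 3,6-dihydropyridazine to a diene.

Walk round the ring of the reactant. N1 and N2 are joined by a double bond. N2 is bonded to C9, and N1 is bonded to C4. C4 is a methylene carbon, with two hydrogens and no other group. It is joined to C3, which carries one hydrogen and stands in a double bond to C6. C6 has a single bond to C9, and C9 is bonded back to N2. That makes six ring atoms: four carbons and two nitrogens.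

Now the groups. C9 is a stereocentre as drawn, bearing a phenyl group and one hydrogen. C6 bears an oxazole ring, attached through the oxazole carbon that sits between that ring's nitrogen and oxygen. So the phenyl group stands directly on a carbon bonded to nitrogen, and the oxazole ring stands next door, on the alkene carbon C6. The other carbon bonded to nitrogen, C4, carries only its two hydrogens, and its neighbour C3 carries only its one.

Which bonds change? Two bonds break: C9-N2 and C4-N1. These are the two links that tie the nitrogens to the carbon chain. Once they are cut, N1 and N2 leave as dinitrogen, and N1-N2 goes from a double bond to a triple bond. No bond forms between atoms that were not already bonded. The four carbons stay in one chain, running C9, C6, C3, C4, and the bonds along it rearrange: C9-C6 rises to a double bond, C6-C3 drops to a single bond, and C3-C4 rises to a double bond. No hydrogen moves.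

The organic product is the open-chain diene `[CH2:4]=[CH:3]/[C:6](=[CH:9]/c1ccccc1)c1ncco1`. At one end of it, C9 is a doubly bonded carbon with its phenyl group and its hydrogen, and it is a stereocentre no more. C6 keeps the oxazole ring, C3 keeps its hydrogen, and C4 is the methylene end.

At B3LYP-D3(BJ)/def2-SVP in the gas phase: electronic energies, counted from the minimum at the reactant end of the path; a bond's progress is the share made of its change in Wiberg bond order between the path's two ends. 7.0 kcal/mol up to the saddle point, -35.1 kcal/mol from end to end of the path. The saddle point in numbers: C9-N2 1.90 Å (bond order 0.54) and C4-N1 1.73 Å (bond order 0.66). At the saddle point the two breaking bonds have come 36% of their way on the mean; its class, 337 steps computed alike, has a median of 39%, with eight of ten from 35% to 41%: this step lies at the lower edge of that span, within a point of its end. Cut in two at their median reaction energy, -31.5 kcal/mol, these steps stand so: the more downhill half has its saddle points at a median of 38%, the other half at 39%: within a point of each other: in this class the two halves do not part; this step is of the more downhill half. From class to class: of the 167 classes computed alike, the third whose median reaction energies are the most downhill (-107.9 kcal/mol to -35.0 kcal/mol) has its classes' saddle points at a median of 26%, the middle third 39%, the third at the uphill end (-7.8 kcal/mol to +38.4 kcal/mol) 51%; this step's class, at -31.5 kcal/mol, is of the middle third; for related steps textbooks know this direction, the more downhill the earlier the saddle point, as the Hammond postulate. On a next step of this step's class allow for 4 points to either side of the class's median: eight of ten or more of its steps lie within that.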